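`[CH:2]#[N+:5][O-:1].FC(F)(F)Oc1cccc([CH:8]=[O:7])c1`

Notes to self on one series. The one position that changes is the group on C2, and the groups tried there are hydrogen, methyl, trifluoromethyl, bromo and vinyl. Here is the hydrogen member drawn whole, with its atom labels: `[CH:2]#[N+:5][O-:1].FC(F)(F)Oc1cccc([CH:8]=[O:7])c1>>FC(F)(F)Oc1cccc([C@@H:8]2[O:1][N:5]=[CH:2][O:7]2)c1`. The partner that carries C2 is `C#[N+][O-]` in that member. Swapping the group gives `CC#[N+][O-]` for methyl, `[O-][N+]#CC(F)(F)F` for trifluoromethyl, `[O-][N+]#CBr` for bromo and `C=CC#[N+][O-]` for vinyl. The other partner, the aldehyde `[O:7]=[CH:8]c1cccc(OC(F)(F)F)c1`, is the same molecule in all five, with O7 double-bonded to C8.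

What all five share: C2 carries a triple bond to N5, and N5 carries O1. Two bonds form, C2-O7 and O1-C8. O7-C8 drops to a single bond. C2-N5, drawn triple at the start, is drawn double in the product. The methyl product, as one example, is `C[C:2]1=[N:5][O:1][C@H:8](c2cccc(OC(F)(F)F)c2)[O:7]1`. Walking round its ring as drawn: O1 stays on N5, N5 is double-bonded to C2, C2 holds O7 and the varied group, and C8 closes the ring between O7 and O1. C8 keeps its hydrogen and its benzene ring, and with four different groups it is drawn as a stereocentre. At the transition state the reacting atoms form a ring of five atoms, in every member.

The varied group is bonded straight to C2, a reacting atom, the one that takes up O7. The other reacting end of that partner, O1, is reached from C2 through N5. By the atom attached to C2, the members fall into three sets as drawn: hydrogen on its own; methyl, trifluoromethyl and vinyl, all joined through carbon; and bromo, joined through bromine. Inside the carbon set, the attached carbon bears three hydrogens in methyl and three fluorines in trifluoromethyl, and in vinyl it starts a carbon-carbon double bond. Ring size at the transition state and the atoms taking up the new bonds stay the same across all three sets.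

Open questions, then. How high is the climb for each member? Do the barriers sort by those three sets, or does the order cut across them? Which other quantity moves from member to member along with the barrier: the reaction energy, or a distance in the forming ring?

Start with the climb itself. Unless something else is named, barriers are counted from the complex of the two partners and given in electronic energy, in the gas phase, at ωB97M-V/def2-TZVP//B3LYP-D3(BJ)/def2-SVP. In rising order of the barrier in electronic energy above the complex of the two partners at ωB97M-V/def2-TZVP//B3LYP-D3(BJ)/def2-SVP in the gas phase: the bromo member, 17.0 kcal/mol, and the methyl member, 17.6 kcal/mol, and the vinyl member, 18.0 kcal/mol, about the same; the trifluoromethyl member, 19.5 kcal/mol; the hydrogen member, 21.0 kcal/mol. The spread of the whole set comes out as a range of 4.0 kcal/mol between the lowest and the highest value of the barrier in electronic energy above the complex of the two partners at ωB97M-V/def2-TZVP//B3LYP-D3(BJ)/def2-SVP in the gas phase in the series. Beside it stands a range of 3.7 kcal/mol between the lowest and the highest value of the barrier in electronic energy above the complex of the two partners at B3LYP-D3(BJ)/def2-SVP in the gas phase in the series.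

Next, the energy change from one end of the path to the other. In rising order of the reaction energy in electronic energy between the minima at the two ends of the path at ωB97M-V/def2-TZVP//B3LYP-D3(BJ)/def2-SVP in the gas phase: the bromo member, -35.1 kcal/mol; the trifluoromethyl member, -32.7 kcal/mol; the methyl member, -31.1 kcal/mol, and the vinyl member, -30.8 kcal/mol, about the same; the hydrogen member, -29.7 kcal/mol. Does the reaction energy go along with the barrier here? Among the five members, in five of the seven pairs that differ in both, the lower barrier in electronic energy above the complex of the two partners at ωB97M-V/def2-TZVP//B3LYP-D3(BJ)/def2-SVP in the gas phase goes with the lower reaction energy between the minima at the two ends of the path, in the other two with the higher: the two do not go one way together.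

Now the forming ring at the transition state, one distance per new bond. C2-O7 is the new bond right beside the varied group, and O1-C8 is the one with N5 between it and C2. The optimised structures have lengths of 1.90 Å for C2-O7 and 2.20 Å for O1-C8 at the transition state of the hydrogen member, lengths of 1.93 Å for C2-O7 and 2.11 Å for O1-C8 at the transition state of the methyl member and lengths of 1.93 Å for C2-O7 and 2.17 Å for O1-C8 at the transition state of the bromo member. The vinyl partner comes with lengths of 1.92 Å for C2-O7 and 2.15 Å for O1-C8 at the transition state of the vinyl member. O1-C8 at the transition state of the trifluoromethyl member, 2.31 Å, is longer than C2-O7, 1.87 Å. Does the O1-C8 distance at the transition state go along with the barrier? Among the five members, in five of the six pairs that differ in both, the lower barrier in electronic energy above the complex of the two partners at ωB97M-V/def2-TZVP//B3LYP-D3(BJ)/def2-SVP in the gas phase goes with the shorter O1-C8 distance at the transition state, in the other one with the longer; in one further pair the barrier differs though that distance does not.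

Now the bonds themselves. Bond orders are Wiberg bond orders in the IAO basis, at B3LYP-D3(BJ)/def2-SVP. Read that way, the transition state is early in all five members. Bond by bond, C2-O7 has made 34% of its change in bond order at the transition state of the hydrogen member, and O1-C8 has made 28% of its change in bond order. With the fluorines on the attached carbon, C2-O7 has made 35% of its change in bond order at the transition state of the trifluoromethyl member, and O1-C8 has made 25% of its change in bond order. C2-O7 and O1-C8 are about equally far along at the transition state of the methyl member. C2-O7 and O1-C8 are about equally far along at the transition state of the bromo member, and at the transition state of the vinyl member, C2-O7 and O1-C8 are about equally far along.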